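`Clc1ccccc1[C@H:2]1[CH:3]=[CH:4][CH2:9]1>>Clc1ccccc1/[CH:2]=[CH:3]/[CH:4]=[CH2:9]`

`CC(C)(C)O[C@H:2]1[CH:3]=[CH:4][CH2:9]1>>CC(C)(C)O/[CH:2]=[CH:3]/[CH:4]=[CH2:9]`

Taken from left to right as drawn, the one reaction is an electrocyclic ring opening of a cyclobutene and so is the other.

Both reactions begin with the same core: a four-membered carbon ring holding one double bond and carrying one group. In both, C2 is the ring carbon with the group on it, C3 and C4 are the two double-bonded carbons, and C9 is the plain methylene carbon between C4 and C2. On the right-hand side of both, the four-membered ring is gone, and an open chain runs C2, C3, C4, C9 with two double bonds in it. The bond changes are common to both members. C2-C9 breaks. C3-C4 drops to a single bond. C2-C3 rises to a double bond, and C4-C9 rises to a double bond, with C9 now the methylene end of the chain. What differs is the group on C2. The 2-chlorophenyl member has a benzene ring bonded to C2 through a ring carbon, with the chlorine on the next carbon round that ring. The tert-butoxy member has an oxygen bonded to C2, and that oxygen carries the tert-butyl group. On both sides of each reaction the group sits directly on C2, an atom whose bonds change: on the left on the four-membered ring, on the right at the end of the chain.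

Neither kind of energy has structures of its own: structures and harmonic frequencies are those of B3LYP-D3(BJ)/def2-SVP; either member's reaction energy is a difference between the reactant and the product, each at its lowest located minimum: right-hand side less left-hand side; which member has the lower, that is the more negative, reaction energy is said only for differences above 1.0 kcal/mol; only the kind of energy changes; level and medium stay B3LYP-D3(BJ)/def2-SVP and the gas phase; each free energy is that of ideal gases at 1 atm and 298.15 K.

For the reaction energy in electronic energy the calculation returns -15.8 kcal/mol for the 2-chlorophenyl member and -17.0 kcal/mol for the tert-butoxy member; the difference comes to 1.2 kcal/mol, and the lower value belongs to the tert-butoxy member.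

The reaction energies in free energy are -17.4 kcal/mol (the 2-chlorophenyl member) and -19.1 kcal/mol (the tert-butoxy member); the tert-butoxy member's reaction energy is the lower of the two, by 1.7 kcal/mol.

The tert-butoxy member's reaction energy less the 2-chlorophenyl member's equals the energy of an exchange on paper, in which the tert-butoxy member's reaction runs forwards and the 2-chlorophenyl member's backwards.

As the kind of energy changes, the 2-chlorophenyl member's reaction energy shifts by -1.6 kcal/mol, the tert-butoxy member's by -2.1 kcal/mol: the difference goes from -1.2 kcal/mol to -1.7 kcal/mol, a change of 0.5 kcal/mol.

For this class the count runs over 177 pairs, which draw on 120 reactions: a pair's difference changes by a median of 0.4 kcal/mol, against 1.2 kcal/mol for a reaction energy alone, both as sizes; in eight pairs out of ten the change is 0.7 kcal/mol or less; for the 114 pairs that can be ranked in electronic energy, the ranking in free energy is the same in 108, reversed in none and too close to call in 6; that count includes this pair.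

In the case of one more pair from this class, carry the difference in electronic energy over unchanged; eight times out of ten the difference in free energy lies within 0.7 kcal/mol of that; the ranking is kept in 108 of 114 ranked pairs; for a single reaction energy the median shift is 1.2 kcal/mol, two times the difference's 0.4 kcal/mol or more; agreement between the two settings is counted; the accuracy of the harmonic treatment is a separate matter.

This pair: a change of 0.5 kcal/mol in the difference, within the 0.7 kcal/mol that covers eight pairs in ten; in electronic energy as in free energy, the lower reaction energy belongs to the tert-butoxy member.

How often such an estimate holds was counted on some computed cases of the class; for further cases it may hold less often.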